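`[CH2:7]=[S+:4][O-:2].C/[CH:3]=[CH:5]\c1cccc(C#N)c1`

Five reacting atoms, C7, S4, O2, C3 and C5, make up the ring at the transition state in which the bonds change, and the drawn reaction carries their labels: `[CH2:7]=[S+:4][O-:2].C/[CH:3]=[CH:5]\c1cccc(C#N)c1>>C[C@H:3]1[O:2][S:4][CH2:7][C@H:5]1c1cccc(C#N)c1`. The step drawn here, read from left to right, is a 1,3-dipolar cycloaddition of a sulfine (a thiocarbonyl oxide) to an alkene. The sulfine is a chain of three heavy atoms. C7 is a methylene end, drawn with a double bond to S4. S4 stands in the middle and carries a formal positive charge. O2 is the other end, joined to S4 by a single bond, and carries a formal negative charge. In the alkene, C3 bears a methyl group and one hydrogen. C5 bears one hydrogen and a phenyl ring with a cyano group meta to the point of attachment, and the methyl group and this ring are drawn cis across the double bond. The transition state is exo, with the methyl group as the reference. C7-C5 forms, joining the methylene end to the ring-bearing alkene carbon. O2-C3 forms at the methyl-bearing carbon. C5-C3 drops to a single bond, and C7-S4 drops to a single bond. What is new in the product is a neutral five-membered ring containing sulfur and oxygen, in which C3 and C5 are stereocentres as drawn. Measured from the separated molecules, the two barriers share one level, B3LYP-D3(BJ)/def2-SVP, which also gave geometries and harmonic frequencies; each gas counts as ideal, 1 atm, 298.15 K; in this class two molecules meet at the saddle point. The Gibbs free energy of activation is the electronic barrier plus the changes in zero-point energy and thermal enthalpy, plus the entropy term, which is minus the temperature times the change in entropy. This step has an electronic barrier of 9.1 kcal/mol; in free energy it stands at 23.5 kcal/mol: a correction of +14.4 kcal/mol. By itself the entropy term is +13.5 kcal/mol: two molecules that moved freely are one unit at the saddle point, and that motion is now vibration. Over 491 counted steps of the class: a median correction of +14.9 kcal/mol, +14.0 kcal/mol to +15.8 kcal/mol for four in five; this step's correction lies inside that range. For a further step of the class: its electronic barrier plus 14.9 kcal/mol, margin 0.9 kcal/mol: enough in at least four of five counted steps. On this step the rule predicts 24.0 kcal/mol, the calculation finds 23.5 kcal/mol, 0.5 kcal/mol away, inside the margin. The def2-SVP basis is too small for the bonds of oxidised sulfur. On the same geometries the more reliable ωB97M-V/def2-TZVP gives this step an electronic barrier of 20.3 kcal/mol.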